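Look at what sits around the reacting atoms in this drawing: `C/[C:1]([CH3:7])=[CH:9]/[CH:2]=[N:5]/c1ccc([N+](=O)[O-])cc1>>C[C:1](=[CH2:7])/[CH:9]=[CH:2]\[NH:5]c1ccc([N+](=O)[O-])cc1`. On the left, C1 carries two methyl groups, and C7 is the carbon of one of them; N5 is an imine nitrogen carrying a para-nitrophenyl group. The step drawn here, read from left to right, is a [1,5] sigmatropic shift of hydrogen from a methyl group, cis to the imine carbon and facing the lone pair of nitrogen, to the nitrogen of a 1-azadiene, giving a dienamine.

What is each molecule, then? The left-hand one has its two double bonds at C1-C9 and C2-N5, joined through the single bond C9-C2, and that chain is the azadiene. The right-hand one has its two double bonds at C7-C1 and C9-C2, joined through the single bond C1-C9, and N5 is now an amine nitrogen at the end of that carbon chain.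

Which bond is new on the product side? H7-N5 forms. Which one is gone? H7-C7 breaks. Count the hydrogens and you can check this: C7 has three on the left and two on the right, where it is a methylene end, while N5 has none on the left and one on the right.

And what happens to the bonds between? C7-C1 rises to a double bond, and C9-C2 rises to a double bond. C1-C9 drops to a single bond, and C2-N5 drops to a single bond. What does the drawing say of the new alkene? Across C9-C2, C1 and N5 are drawn cis.

Geometries, harmonic frequencies and energies are all computed at B3LYP-D3(BJ)/def2-SVP in the gas phase; throughout this class one molecule becomes another; each reaction energy is the difference between the reactant and the product, each at its lowest located minimum: what the product side has, less what the reactant side has. For this step the calculation gives a reaction energy of 0.6 kcal/mol in electronic energy and of 1.5 kcal/mol with zero-point energy: its correction is +0.9 kcal/mol. Zero-point energy is what vibrations hold even at absolute zero; as many molecules leave as entered, and what changes is how stiff the vibrations are. Across all classes, over 14,077 computed steps in which one molecule becomes another (none larger than 26 non-hydrogen atoms), the corrections centre on a median of 0.0 kcal/mol, with four in five between -0.9 kcal/mol and +1.8 kcal/mol; so a step of no known class is estimated by its electronic reaction energy unchanged, with 1.8 kcal/mol as the margin. The 71 steps counted for this class have their median correction at +0.9 kcal/mol, and four in five of the corrections lie between +0.8 kcal/mol and +1.2 kcal/mol; this step lies inside that range. The finer rule puts the reaction energy with zero-point energy of a further step of the class at its electronic reaction energy plus 0.9 kcal/mol, margin 0.3 kcal/mol, that range's farthest reach from its median; what the margin covers is the correction's spread, not the error of a reaction energy. Here the rule by the count of molecules leaves 0.6 kcal/mol as it stands, and the calculation gives 1.5 kcal/mol: a gap of 0.9 kcal/mol, inside that rule's margin of 1.8 kcal/mol. The class's rule on this step: 0.6 kcal/mol plus 0.9 kcal/mol gives 1.5 kcal/mol, which is the computed value to the tenth; of the two the class's rule lands nearer.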